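The ring of reacting atoms at the saddle point of `c1coc(/[CH:7]=[CH:8]/[CH:4]=[CH2:6])c1.O=C[C:3](F)=[CH2:2]>>O=C[C@:3]1(F)[C@H:7](c2ccco2)[CH:8]=[CH:4][CH2:6][CH2:2]1` has six members: C6, C4, C8, C7, C3 and C2.

The step drawn here, read from left to right, is a Diels-Alder reaction.

Which bonds must change, going by the drawing? The chain on the left carries the furan ring on C7 and ends in the methylene carbon C6. Its partner has the methylene carbon C2 and, on C3, the fluorine and the formyl group. C6-C2 forms between the two methylene ends, and C7-C3 forms between the carbon that bears the furan ring and the carbon that bears the fluorine. In the product C6-C4 drops to a single bond, C8-C7 drops to a single bond and C2-C3 drops to a single bond, while C4-C8 rises to a double bond.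

What shape does the saddle point take, and where was it found? It is endo, with the formyl group as the reference group, and s-cis. The saddle point and the minima on both sides were optimised at B3LYP-D3(BJ)/def2-SVP. Every other level named below is a single point on those structures.

How far does the barrier of this one saddle point shift from level to level, and in which direction does each shift run? Unless something else is named, barriers are counted from the separated molecules and given in electronic energy, in the gas phase, at B3LYP-D3(BJ)/def2-SVP.

Take the basis set first, with the dispersion term kept. From B3LYP-D3(BJ)/def2-SVP to B3LYP-D3(BJ)/def2-TZVP//B3LYP-D3(BJ)/def2-SVP the barrier, counted from the separated molecules, rises by 4.0 kcal/mol; both barriers are in electronic energy in the gas phase.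

What does the dispersion term contribute, with the basis set of the geometry's own level kept? At B3LYP-D3(BJ)/def2-SVP, in electronic energy, the D3(BJ) dispersion term lowers the barrier, counted from the separated molecules, by 10.0 kcal/mol.

The remaining change leaves the dispersion term out and takes another basis set as well. From B3LYP-D3(BJ)/def2-SVP to B3LYP/6-31G(d)//B3LYP-D3(BJ)/def2-SVP the barrier, counted from the separated molecules, rises by 9.4 kcal/mol; both barriers are in electronic energy in the gas phase.

With the shifts told, what are the barriers themselves? The saddle point of this step has a barrier of 6.7 kcal/mol at B3LYP-D3(BJ)/def2-SVP in the gas phase, in electronic energy, above the separated molecules. In the order of the shifts, the calculation then assigns it a barrier of 10.7 kcal/mol at B3LYP-D3(BJ)/def2-TZVP//B3LYP-D3(BJ)/def2-SVP in the gas phase, in electronic energy, above the separated molecules. The next single point, on the basis set of the geometry's own level, yields a barrier of 16.7 kcal/mol at B3LYP/def2-SVP//B3LYP-D3(BJ)/def2-SVP in the gas phase, in electronic energy, above the separated molecules. The remaining single point puts the step at a barrier of 16.1 kcal/mol at B3LYP/6-31G(d)//B3LYP-D3(BJ)/def2-SVP in the gas phase, in electronic energy, above the separated molecules.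

And the two ends of the step, the separate molecules on the left and the product on the right: how do they stand at these four levels? Taken in the same order, the step comes with a -38.8 kcal/mol reaction energy at B3LYP-D3(BJ)/def2-SVP in the gas phase, in electronic energy, between the separate, relaxed molecules of the two sides. Next stands a -31.4 kcal/mol reaction energy at B3LYP-D3(BJ)/def2-TZVP//B3LYP-D3(BJ)/def2-SVP in the gas phase, in electronic energy, between the separate, relaxed molecules of the two sides. The third entry is a -28.8 kcal/mol reaction energy at B3LYP/def2-SVP//B3LYP-D3(BJ)/def2-SVP in the gas phase, in electronic energy, between the separate, relaxed molecules of the two sides. The series closes with a -28.8 kcal/mol reaction energy at B3LYP/6-31G(d)//B3LYP-D3(BJ)/def2-SVP in the gas phase, in electronic energy, between the separate, relaxed molecules of the two sides. Outside that comparison, ωB97M-V/def2-TZVP, which benchmarks usually find more accurate, gives this step a barrier of 15.4 kcal/mol and a reaction energy of -43.8 kcal/mol on the same geometries.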